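`Cl[C:10]([CH:4]=[C:2]=[O:7])=[O:3].C[C:6](c1cc(F)cc(F)c1)=[O:1]`

Let us start with what the board shows. A chlorine sits on C10, which also carries O3 as a carbonyl oxygen and is joined to C4. C4 bears one hydrogen and is doubly bonded to C2, the ketene carbon, which ends in O7. On the other partner, C6 carries a methyl group and a difluorophenyl ring and is doubly bonded to O1. We write the reaction out: `Cl[C:10]([CH:4]=[C:2]=[O:7])=[O:3].C[C:6](c1cc(F)cc(F)c1)=[O:1]>>C[C@:6]1(c2cc(F)cc(F)c2)[O:3][C:10](Cl)=[CH:4][C:2](=[O:7])[O:1]1`. The step drawn here, read from left to right, is a [4+2] cycloaddition of an alpha-oxoketene with a carbonyl compound to a 1,3-dioxin-4-one. Two bonds form, O3-C6 and C2-O1. C6-O1, O3-C10 and C4-C2 each drop to a single bond, and C10-C4 rises to a double bond.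

What might we look for before any energy? The forecaster pictured O1 adding to C2 and O3 adding to C6 through in-plane lone pairs. It reasoned that this planar arrangement would spare the cost of a normal out-of-plane transition state. The forecaster argued that the chlorine on C10 and the cumulated carbonyl would make the ketene strongly electrophilic. It reasoned that the two fluorines would pull electron density from O1 and that the methyl and aryl groups on C6 would raise the barrier somewhat. For the overall energy, the forecaster reasoned that trading two pi bonds for two carbon-oxygen sigma bonds would be favourable. It expected the ketone's lost conjugation with the ring and the new quaternary ketal carbon at C6 to temper that gain. The forecaster concluded that the reaction would be clearly downhill but moderately so.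

Now we fix our convention: the level is ωB97M-V/def2-TZVP//B3LYP-D3(BJ)/def2-SVP in the gas phase and the energies are given in electronic energy, unless something else is named; a barrier is counted from the separated molecules. For the climb to the saddle point, the calculation has a barrier of 5.0 kcal/mol in electronic energy above the separated molecules at ωB97M-V/def2-TZVP//B3LYP-D3(BJ)/def2-SVP in the gas phase. The blind forecast of 13.0 kcal/mol for the barrier in electronic energy above the separated molecules at ωB97M-V/def2-TZVP//B3LYP-D3(BJ)/def2-SVP in the gas phase lies 8.0 kcal/mol over the calculated value.

Let us now change the kind of energy. Zero-point energy is the vibrational energy that a molecule retains even at absolute zero. Including it, we write a barrier of 6.4 kcal/mol in electronic energy with zero-point energy above the separated molecules at ωB97M-V/def2-TZVP//B3LYP-D3(BJ)/def2-SVP in the gas phase. Enthalpy brings us to a barrier of 5.9 kcal/mol in enthalpy above the separated molecules at ωB97M-V/def2-TZVP//B3LYP-D3(BJ)/def2-SVP in the gas phase. Next on the board comes a barrier of 19.9 kcal/mol in free energy (harmonic, 1 atm) above the separated molecules at ωB97M-V/def2-TZVP//B3LYP-D3(BJ)/def2-SVP in the gas phase. The treatment of the low modes gives a barrier of 20.8 kcal/mol in free energy (low modes after Grimme, 1 atm) above the separated molecules at ωB97M-V/def2-TZVP//B3LYP-D3(BJ)/def2-SVP in the gas phase. Changing the standard state, we arrive at a barrier of 18.0 kcal/mol in free energy (harmonic, 1 M) above the separated molecules at ωB97M-V/def2-TZVP//B3LYP-D3(BJ)/def2-SVP in the gas phase. The same change with the Grimme treatment gives a barrier of 18.9 kcal/mol in free energy (low modes after Grimme, 1 M) above the separated molecules at ωB97M-V/def2-TZVP//B3LYP-D3(BJ)/def2-SVP in the gas phase.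

What about the starting point of the count? Until now our zero has been the separated molecules, and the two partners also form a complex at the reactant end of the path. From that complex, the saddle point stands at a barrier of 11.6 kcal/mol in electronic energy above the complex of the two partners at ωB97M-V/def2-TZVP//B3LYP-D3(BJ)/def2-SVP in the gas phase. In free energy, we find a barrier of 15.0 kcal/mol in free energy (harmonic, 1 M) above the complex of the two partners at ωB97M-V/def2-TZVP//B3LYP-D3(BJ)/def2-SVP in the gas phase.

Where does the step lead? The path has a reaction energy of -12.3 kcal/mol in electronic energy between the minima at the two ends of the path at ωB97M-V/def2-TZVP//B3LYP-D3(BJ)/def2-SVP in the gas phase. The geometry level has a reaction energy of -9.0 kcal/mol in electronic energy between the minima at the two ends of the path at B3LYP-D3(BJ)/def2-SVP in the gas phase. The two sides have a reaction energy of -18.8 kcal/mol in electronic energy between the separate, relaxed molecules of the two sides at ωB97M-V/def2-TZVP//B3LYP-D3(BJ)/def2-SVP in the gas phase. The blind forecast of -18.0 kcal/mol for the reaction energy in electronic energy between the separate, relaxed molecules of the two sides at ωB97M-V/def2-TZVP//B3LYP-D3(BJ)/def2-SVP in the gas phase lies 0.8 kcal/mol over the calculated value and counts as a hit.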